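`C/[N:2]=[C:4](\C)[O:1][c:5]1ccc(OC(F)(F)F)cc1`

A methyl group sits on N2 and another on C4 in `C/[N:2]=[C:4](\C)[O:1][c:5]1ccc(OC(F)(F)F)cc1>>C[N:2]([C:4](C)=[O:1])[c:5]1ccc(OC(F)(F)F)cc1`. As drawn, from left to right, this step is a Chapman rearrangement. The reactant is an aryl imidate. N2 and C4 share a double bond, and C4 also carries O1, which links it to the benzene ring through C5. As drawn, the methyl groups on N2 and C4 stand on the same side of that double bond, and O1 stands opposite the methyl group of N2. In the reactant, N2 has two neighbours: C4 and its methyl carbon. C5 is a ring carbon bonded to O1 and to two further ring carbons, each of which bears a hydrogen. The benzene ring has six carbons, and a trifluoromethoxy group stands para to C5. No bond to that group changes, and the methyl groups keep their places on N2 and C4. Neither structure carries a formal charge, and the two structures are isomers, with no other molecule drawn on either side. Four bonds between labelled atoms change. C5-N2 forms. C5-O1 breaks. O1-C4 rises to a double bond, and C4-N2 drops to a single bond. The product is a tertiary amide. The bond from the ring to N2 is new, and so is the carbonyl group at C4. N2 now bears three carbons: C4, C5 and its methyl carbon. O1 is bonded to C4 alone, and C4 bears O1, N2 and a methyl group. Counted from the reactant at its lowest located minimum; in this class one molecule passes through the saddle point; all at B3LYP-D3(BJ)/def2-SVP, geometries and harmonic frequencies too, as an ideal gas at 298.15 K and 1 atm. A Gibbs free energy of activation adds to the electronic barrier the changes in zero-point energy, thermal enthalpy and, times minus the temperature, entropy. The barrier goes from 39.7 kcal/mol in electronic energy to 39.0 kcal/mol in free energy: by -0.7 kcal/mol. 127 reactions of the class are counted: their median correction is -1.0 kcal/mol, and four of five run from -1.7 kcal/mol to -0.5 kcal/mol; here it lies inside that range. Taking 1.0 kcal/mol off the electronic barrier of each of these reactions gave the one in free energy to within 0.7 kcal/mol in at least four cases in five: the margin to keep. 39.7 kcal/mol less 1.0 kcal/mol leaves 38.7 kcal/mol; computed: 39.0 kcal/mol; the gap, 0.3 kcal/mol, lies inside the margin.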